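Two bonds have to be made in `C/[N+:5]([O-:9])=[CH:7]/c1ccc(F)cc1.C/[CH:6]=[CH:8]/C=O>>C[N:5]1[O:9][C@H:8](C=O)[C@@H:6](C)[C@@H:7]1c1ccc(F)cc1`, C7-C6 and O9-C8, and no bond is drawn as broken.

The step drawn here, read from left to right, is a 1,3-dipolar cycloaddition of a nitrone to an alkene.

The nitrone is `C/[N+:5]([O-:9])=[CH:7]/c1ccc(F)cc1`. Its N5 carries the formal positive charge, a methyl group, a bond to O9 and a double bond to C7. O9 carries the formal negative charge and is bonded to N5 alone. C7 bears one hydrogen and a para-fluorophenyl group. The alkene is `C/[CH:6]=[CH:8]/C=O`, an aldehyde with its carbon-carbon double bond between C6 and C8. C6 bears a methyl group and one hydrogen. C8 bears a formyl group and one hydrogen, so the aldehyde carbon stands directly next to C8.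

Of the five reacting atoms, N5, O9 and C7 belong to the nitrone, and C6 and C8 belong to the alkene. C7-C6 forms between the carbon with the aryl group and the carbon with the methyl group. O9-C8 forms between the nitrone oxygen and the carbon with the formyl group. C7-N5 drops to a single bond. C6-C8 drops to a single bond as well. N5-O9 is drawn as a single bond on both sides of the reaction. Every atom of both partners ends up in one molecule, and the formal charges on N5 and O9 are absent from it.

That molecule is `C[N:5]1[O:9][C@H:8](C=O)[C@@H:6](C)[C@@H:7]1c1ccc(F)cc1`. Its ring has five members: going round, N5, O9, C8, C6, C7 and back to N5. Nitrogen and oxygen are neighbours in this ring. The methyl group stays on N5, the formyl group on C8, the second methyl group on C6 and the para-fluorophenyl group on C7, while O9 carries no substituent. Each of the three ring carbons keeps one hydrogen and has a drawn configuration.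

The transition state of this step is exo, with the formyl group s-cis to the C6-C8 double bond, and at the saddle point the reacting atoms form a ring of five atoms.

How far a bond has come means the share that it has made of its change in Wiberg bond order between the path's two ends; energies are electronic, at B3LYP-D3(BJ)/def2-SVP, in the gas phase, counted from the complex of the two partners.

This step's barrier is 19.4 kcal/mol and its reaction energy -8.3 kcal/mol.

The saddle point in numbers: C7-C6 2.00 Å (bond order 0.51) and O9-C8 2.16 Å (bond order 0.33).

At the saddle point the two forming bonds have come 44% of their way on the mean; its class, 415 steps computed alike, has a median of 39%, with eight of ten from 30% to 42%: this step lies over the upper end of that span.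

Of these steps the half with a reaction energy of -20.9 kcal/mol or under has its saddle points at a median of 37%, the other half at 41%: in this class the bonds have come less far at the saddle points of the more downhill steps; this step is of the less downhill half.

Beside two other classes computed alike, from the most downhill on, each with its median reaction energy and the median of how far the bonds have come at its saddle points: 222 steps of the kind a diimide reduction of an alkene: -71.4 kcal/mol, 21%; this step's own class, 415 steps: -20.9 kcal/mol, 39%; 58 steps of the kind a 1,5-electrocyclisation of a vinyldiazo compound to a 3H-pyrazole: -2.4 kcal/mol, 41%.

Within 9 points of the median of this step's class: there lie eight of ten or more of its steps, and so much a next step of the class has to allow for; less far the more downhill that next step is. At the more reliable ωB97M-V/def2-TZVP the median reaction energy for the 1,5-electrocyclisation of a vinyldiazo compound to a 3H-pyrazole would be about -9 kcal/mol in place of -2.4 kcal/mol.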